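What sits on the reacting atoms of `CC/[CH:5]=[N+:3](/C)[O-:9].CNC(=O)[CH:6]=[CH2:4]>>CC[C@H:5]1[N:3](C)[O:9][C@@H:6](C(=O)NC)[CH2:4]1`? C5 carries an ethyl group and a hydrogen and is double-bonded to N3. N3 bears a methyl group and O9, with a formal positive charge on N3 and a formal negative charge on O9. On the other partner, C6 bears the methylcarbamoyl group, and C4 is an unsubstituted methylene end. What has to change? C5-C4 forms and O9-C6 forms, while C5-N3 drops to a single bond and C4-C6 drops to a single bond. The product `CC[C@@H]1C[C@H](C(=O)NC)ON1C` has a five-membered ring.

The step drawn here, read from left to right, is a 1,3-dipolar cycloaddition of a nitrone to an alkene.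

What should such a step cost, judged from the drawing alone? The forecaster reasoned that the amide group would be a moderate withdrawing substituent and weaker than an ester or nitrile group. The alkene should be only modestly activated, and the barrier should reflect that. And what should the step release? The forecaster argued that two pi bonds would give way to two sigma bonds. Lost amide conjugation and the weak nitrogen-oxygen single bond should limit the gain somewhat. The forecaster expected a strongly exothermic step all the same.

Before any number is accepted, what does it refer to? Here the level is ωB97M-V/def2-TZVP//B3LYP-D3(BJ)/def2-SVP in the gas phase, energies are told in electronic energy and a barrier is measured from the separated molecules, save where something else is named. The saddle point in question is exo, with the amide carbonyl group s-cis to the reacting C4-C6 double bond. How high, then, is the climb to it? The calculation finds a barrier of 8.8 kcal/mol above the separated molecules, in electronic energy at ωB97M-V/def2-TZVP//B3LYP-D3(BJ)/def2-SVP in the gas phase. The blind forecast of 13.5 kcal/mol for the barrier in electronic energy above the separated molecules at ωB97M-V/def2-TZVP//B3LYP-D3(BJ)/def2-SVP in the gas phase turned out 4.7 kcal/mol too high.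

Is bare electronic energy the whole answer? With zero-point energy counted, the saddle point shows a barrier of 10.4 kcal/mol above the separated molecules, in electronic energy with zero-point energy at ωB97M-V/def2-TZVP//B3LYP-D3(BJ)/def2-SVP in the gas phase. The enthalpy of activation is the difference in heat content between the transition state and the separated reactants at constant pressure. That kind of energy brings a barrier of 9.7 kcal/mol above the separated molecules, in enthalpy at ωB97M-V/def2-TZVP//B3LYP-D3(BJ)/def2-SVP in the gas phase. Free energy is the next thing to ask for, and it comes out as a barrier of 23.3 kcal/mol above the separated molecules, in free energy (harmonic, 1 atm) at ωB97M-V/def2-TZVP//B3LYP-D3(BJ)/def2-SVP in the gas phase. Does the handling of the low modes matter? Grimme's treatment yields a barrier of 24.1 kcal/mol above the separated molecules, in free energy (low modes after Grimme, 1 atm) at ωB97M-V/def2-TZVP//B3LYP-D3(BJ)/def2-SVP in the gas phase. And the standard state? With that changed, the harmonic treatment comes to a barrier of 21.4 kcal/mol above the separated molecules, in free energy (harmonic, 1 M) at ωB97M-V/def2-TZVP//B3LYP-D3(BJ)/def2-SVP in the gas phase. The low modes after Grimme then give a barrier of 22.2 kcal/mol above the separated molecules, in free energy (low modes after Grimme, 1 M) at ωB97M-V/def2-TZVP//B3LYP-D3(BJ)/def2-SVP in the gas phase.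

What happens when the geometries stay and the method changes? On the geometries optimised at B3LYP-D3(BJ)/def2-SVP, the saddle point's and those of the minima on both sides, the barrier in electronic energy above the separated molecules in the gas phase comes to 2.8 kcal/mol at B3LYP-D3(BJ)/def2-SVP, 10.0 kcal/mol at M06-2X/def2-TZVP, 5.2 kcal/mol at ωB97X-D/def2-SVP and 8.8 kcal/mol at ωB97M-V/def2-TZVP. Stated as shifts, in electronic energy in the gas phase, the change from B3LYP-D3(BJ)/def2-SVP to M06-2X/def2-TZVP//B3LYP-D3(BJ)/def2-SVP raises the barrier, counted from the separated molecules, by 7.2 kcal/mol. Likewise, in electronic energy in the gas phase, the change from B3LYP-D3(BJ)/def2-SVP to ωB97X-D/def2-SVP//B3LYP-D3(BJ)/def2-SVP raises the barrier, counted from the separated molecules, by 2.4 kcal/mol.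

And what of a continuum around the molecules? At B3LYP-D3(BJ)/def2-SVP, in electronic energy, a conductor-like polarizable continuum model of toluene in place of the gas phase raises the barrier, counted from the separated molecules, by 2.1 kcal/mol, and at B3LYP-D3(BJ)/def2-SVP, in electronic energy, the SMD (solvation model based on density) continuum model of toluene in place of the gas phase raises the barrier, counted from the separated molecules, by 2.3 kcal/mol. At B3LYP-D3(BJ)/def2-SVP, in electronic energy, a conductor-like polarizable continuum model of acetonitrile in place of the gas phase raises the barrier, counted from the separated molecules, by 4.0 kcal/mol, and at B3LYP-D3(BJ)/def2-SVP, in electronic energy, the SMD (solvation model based on density) continuum model of acetonitrile in place of the gas phase raises the barrier, counted from the separated molecules, by 3.4 kcal/mol.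

Where does the step lead? The path has a reaction energy that comes to -19.8 kcal/mol between the minima at the two ends of the path, in electronic energy at B3LYP-D3(BJ)/def2-SVP in the gas phase. It also shows a reaction energy that comes to -25.7 kcal/mol between the minima at the two ends of the path, in electronic energy at ωB97M-V/def2-TZVP//B3LYP-D3(BJ)/def2-SVP in the gas phase. The step has a reaction energy that comes to -35.8 kcal/mol between the separate, relaxed molecules of the two sides, in electronic energy at ωB97M-V/def2-TZVP//B3LYP-D3(BJ)/def2-SVP in the gas phase. The blind forecast of -31.0 kcal/mol for the reaction energy in electronic energy between the separate, relaxed molecules of the two sides at ωB97M-V/def2-TZVP//B3LYP-D3(BJ)/def2-SVP in the gas phase turned out 4.8 kcal/mol too high.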